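`CC[C:8]#[N+:9][O-:6].C1[CH:4]=[CH:2]1`

An ethyl group sits on C8 of the nitrile oxide `CC[C:8]#[N+:9][O-:6]`, the carbon at one end of the three-atom chain C8, N9, O6. The ethyl group is the one substituent on that chain: N9 carries the formal positive charge, O6 at the other end carries the formal negative charge, and C8-N9 is drawn as a triple bond. In the partner `[CH:2]1=[CH:4]C1`, a cyclopropene, the double bond C4-C2 is part of a ring of three carbons, closed by a single methylene group. Each of C2 and C4 bears one hydrogen and that methylene group, so the two alkene carbons carry the same groups as drawn and the labels alone tell them apart. The labelled reaction is `CC[C:8]#[N+:9][O-:6].C1[CH:4]=[CH:2]1>>CC[C:8]1=[N:9][O:6][C@H:2]2C[C@@H:4]12`. The step drawn here, read from left to right, is a 1,3-dipolar cycloaddition of a nitrile oxide to an alkene. Two bonds form, both at the alkene carbons: C8-C4 joins the ethyl-bearing carbon to one of them, and O6-C2 joins the oxygen to the other. C8-N9 drops to a double bond, and C4-C2 drops to a single bond. New in `CC[C:8]1=[N:9][O:6][C@H:2]2C[C@@H:4]12` is a five-membered ring of C8, N9, O6, C2 and C4, which shares C4-C2 with the three-membered ring, closed as before by the methylene group. C8 now bears the ethyl group, C4 and the double bond to N9; O6 links N9 and C2, and neither N9 nor O6 carries a formal charge. C2 and C4 each keep one hydrogen and are drawn with a defined configuration. Counted from the separated molecules: electronic energies, gas phase, geometries from B3LYP-D3(BJ)/def2-SVP throughout. From B3LYP-D3(BJ)/def2-SVP to B3LYP-D3(BJ)/def2-TZVP this step's barrier goes from 5.8 kcal/mol to 8.0 kcal/mol: by +2.2 kcal/mol. Of its class 1,453 steps are computed alike: for them that move has a median of +2.9 kcal/mol, and eight of ten lie between +2.1 kcal/mol and +4.0 kcal/mol: this step lies inside that span. A next step of this class computed alike: its barrier at B3LYP-D3(BJ)/def2-SVP plus the class's median, give or take 1.1 kcal/mol, is what to expect at B3LYP-D3(BJ)/def2-TZVP: it held in eight of ten or more of these steps. Tried on this step: 8.7 kcal/mol expected, 8.0 kcal/mol found at B3LYP-D3(BJ)/def2-TZVP: off by 0.7 kcal/mol, inside the allowance.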